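What could the forecaster see, and what not? It had the drawn structures and the list of bonds that change. It had no number from the calculation. How high the barrier stands, how long the changing bonds are at the transition state, and where on the path that point lies are absent from any drawing.

The reaction as drawn is `CO[C:1](C)([NH2:4])[CH2:8]O.[NH:7]=[CH2:6]>>[H]/[N:4]=[C:1](\C)OC.O[CH2:8][CH2:6][NH2:7]`. Here partner A is `CO[C:1](C)([NH2:4])[CH2:8]O`, which bears C1, H4, N4 and C8, and partner B is `[CH2:6]=[NH:7]`, which bears C6 and N7. C1 carries a methoxy group, a methyl group, N4 and C8, and C8 carries a hydroxyl group. The drawing tells what must happen. C8-C1 breaks and C8-C6 forms. H4-N4 breaks and N7-H4 forms. C1-N4 rises to a double bond, and C6-N7 drops to a single bond. The reacting atoms form a ring of six atoms at the transition state.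

The forecaster pictured a concerted group transfer of the ene type. The forecaster reasoned that the methoxy group and N4 would donate into C1 and weaken C8-C1. It reasoned that breaking a full carbon-carbon single bond should still be costly, because C8 would offer no conjugation to soften the cleavage. It expected a barrier well above those of typical hydrogen-shift ene steps. It reasoned that the carbon-carbon cleavage would carry the cost, while the transfer of H4 would be comparatively easy. It pictured C8-C1 stretched but unbroken at the transition state, and it pictured H4 roughly midway between N4 and N7. It reasoned that the step would be close to thermoneutral, because it would exchange one imine for another and one carbon-carbon bond for another. The forecaster concluded that the transition state should sit near the middle of the path.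

What has to be known before anything else is the height of the barrier. What follows is electronic energy at ωB97M-V/def2-TZVP on geometries from B3LYP-D3(BJ)/def2-SVP in the gas phase wherever nothing else is named, with each barrier counted from the separated molecules. Keeping the structures of the saddle point and of the minima on both sides as B3LYP-D3(BJ)/def2-SVP gave them, the barrier in electronic energy above the separated molecules in the gas phase is 59.1 kcal/mol at B3LYP-D3(BJ)/def2-SVP, 68.3 kcal/mol at M06-2X/def2-TZVP and 70.1 kcal/mol at ωB97M-V/def2-TZVP. The blind forecast of 37.0 kcal/mol for the barrier in electronic energy above the separated molecules at ωB97M-V/def2-TZVP//B3LYP-D3(BJ)/def2-SVP in the gas phase was 33.1 kcal/mol too low.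

What lies between the two ends of the step? The step as a whole comes with a reaction energy in electronic energy between the separate, relaxed molecules of the two sides at ωB97M-V/def2-TZVP//B3LYP-D3(BJ)/def2-SVP in the gas phase that comes to -14.1 kcal/mol. At this level the step runs further downhill than the forecaster's guess of close to thermoneutral.

Where does the cost of reaching the transition state sit, and in which molecule? The price of reshaping each partner is the thing to ask about. The electronic distortion energy of partner A at B3LYP-D3(BJ)/def2-SVP in the gas phase, 78.5 kcal/mol, is larger than that of partner B, 4.2 kcal/mol. Against that stands an electronic interaction energy of -23.5 kcal/mol between the two distorted partners at the transition state at B3LYP-D3(BJ)/def2-SVP in the gas phase. Which pairing of frontier orbitals lies closer in energy? The gap from the HOMO of partner A to the LUMO of partner B at B3LYP-D3(BJ)/def2-SVP, 6.1 eV, is smaller than the gap from the HOMO of partner B to the LUMO of partner A at B3LYP-D3(BJ)/def2-SVP, 8.4 eV.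

How long are the changing bonds at the transition state? Start with the carbon-carbon bond that breaks. The path takes it from C8-C1 measuring 1.54 Å at the reactant end of the path to C8-C1 measuring 2.48 Å at the transition state. The forecast of 2.12 Å for C8-C1 was 0.36 Å too short.

Now the old bond from nitrogen to hydrogen. The path takes it from H4-N4 measuring 1.03 Å at the reactant end of the path to H4-N4 measuring 1.08 Å at the transition state. The forecast of 1.30 Å for H4-N4 was 0.22 Å too long.

And the two bonds being made? The new carbon-carbon bond spans C8-C6 measuring 2.35 Å, and the finished bond has C8-C6 measuring 1.53 Å at the product end of the path. The new bond to hydrogen spans N7-H4 measuring 1.63 Å at the transition state, and the finished bond has N7-H4 measuring 1.02 Å at the product end of the path.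

Where on the path does the transition state lie? By bond order is meant the Wiberg bond order in the IAO basis, at B3LYP-D3(BJ)/def2-SVP. The bond order of H4-N4 at the transition state, 0.71, is larger than that of C8-C1, 0.29, and the bond order of N7-H4 at the transition state, 0.19, is smaller than that of C8-C6, 0.32. How far has each bond come? C8-C1 has covered 70% of the way to its product bond order at the transition state, and H4-N4 has covered 20% of the way to its product bond order. For the bonds being made, C8-C6 has covered 32% of the way to its product bond order, and N7-H4 has covered 18% of the way to its product bond order. As for the sequence, along the path H4-N4 lags behind C8-C1, and along the path H4-N4 and N7-H4 change together. The step carries a synchronicity of 0.67 at the transition state. The path has a single stage. On average the four forming and breaking bonds stand at 35% of their change in bond order at the transition state. The blind forecast that the transition state would be central does not hold: the saddle point is early.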